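Here is the reaction as drawn: `C1CC[S:9]C1.CC(=O)[CH2:1][Br:6]>>CC(=O)[CH2:1][S+:9]1CCCC1.[Br-:6]`. The sulfide on the left is a saturated ring of five atoms, four carbons and one sulfur. S9 has a ring methylene on each side. C1 is a methylene carbon that carries Br6 and, on its other side, a carbonyl group, and the carbonyl carbon bears a methyl group. On the right, S9 has three carbon neighbours and a formal positive charge, and the bromine stands alone as an anion.

As drawn, from left to right, this step is a bimolecular alkylation of a sulfide by an alkyl halide to a sulfonium salt.

In this step S9-C1 forms and C1-Br6 breaks. How high is the saddle point between the two sides? And does one number answer that, or several?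

For what comes next, unless something else is named, an energy here is an electronic energy at ωB97M-V/def2-TZVP on geometries from B3LYP-D3(BJ)/ma-def2-SVP (with p functions on hydrogen) in a conductor-like polarizable continuum model of acetonitrile, and a barrier is counted from the separated molecules; the geometries were optimised in that medium too. The calculation assigns the step a 12.9 kcal/mol barrier in electronic energy above the separated molecules at ωB97M-V/def2-TZVP//B3LYP-D3(BJ)/ma-def2-SVP (with p functions on hydrogen) in a conductor-like polarizable continuum model of acetonitrile.

What happens once the nuclei are allowed to vibrate? Zero-point energy is the vibrational energy that a molecule retains even at absolute zero. With that term included, the step shows a 13.3 kcal/mol barrier in electronic energy with zero-point energy above the separated molecules at ωB97M-V/def2-TZVP//B3LYP-D3(BJ)/ma-def2-SVP (with p functions on hydrogen) in a conductor-like polarizable continuum model of acetonitrile.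

Enthalpy is the next kind of energy to place. Here the step has a 13.5 kcal/mol barrier in enthalpy above the separated molecules at ωB97M-V/def2-TZVP//B3LYP-D3(BJ)/ma-def2-SVP (with p functions on hydrogen) in a conductor-like polarizable continuum model of acetonitrile.

And free energy? The computed value is a 24.5 kcal/mol barrier in free energy (harmonic, 1 atm) above the separated molecules at ωB97M-V/def2-TZVP//B3LYP-D3(BJ)/ma-def2-SVP (with p functions on hydrogen) in a conductor-like polarizable continuum model of acetonitrile.

What do the low modes do to that figure? Their separate treatment gives a 25.5 kcal/mol barrier in free energy (low modes after Grimme, 1 atm) above the separated molecules at ωB97M-V/def2-TZVP//B3LYP-D3(BJ)/ma-def2-SVP (with p functions on hydrogen) in a conductor-like polarizable continuum model of acetonitrile.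

The standard state remains as the last choice. With the low modes treated in that same way, the step has a 23.6 kcal/mol barrier in free energy (low modes after Grimme, 1 M) above the separated molecules at ωB97M-V/def2-TZVP//B3LYP-D3(BJ)/ma-def2-SVP (with p functions on hydrogen) in a conductor-like polarizable continuum model of acetonitrile. The harmonic treatment gives a 22.6 kcal/mol barrier in free energy (harmonic, 1 M) above the separated molecules at ωB97M-V/def2-TZVP//B3LYP-D3(BJ)/ma-def2-SVP (with p functions on hydrogen) in a conductor-like polarizable continuum model of acetonitrile.

Every barrier so far starts from the separated molecules. Yet the two partners also meet in a complex at the reactant end of the path, and that minimum is a starting point of its own. From there, the calculation assigns the step a 17.0 kcal/mol barrier in electronic energy above the complex of the two partners at ωB97M-V/def2-TZVP//B3LYP-D3(BJ)/ma-def2-SVP (with p functions on hydrogen) in a conductor-like polarizable continuum model of acetonitrile. In free energy, the same starting point gives a 16.9 kcal/mol barrier in free energy (low modes after Grimme, 1 M) above the complex of the two partners at ωB97M-V/def2-TZVP//B3LYP-D3(BJ)/ma-def2-SVP (with p functions on hydrogen) in a conductor-like polarizable continuum model of acetonitrile.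

How far apart do the two starting points lie on the geometry level? Counted from the complex of the two partners the barrier in electronic energy at B3LYP-D3(BJ)/ma-def2-SVP (with p functions on hydrogen) in a conductor-like polarizable continuum model of acetonitrile is 5.5 kcal/mol higher than counted from the separated molecules. One caution: in a basis of this size each partner borrows the other's basis functions once the two are close, which lowers the complex and the transition state by a few kcal/mol against the separated molecules (basis-set superposition).

Where does the step lead, once the bromide has left C1?

The path has a reaction energy in electronic energy between the minima at the two ends of the path at B3LYP-D3(BJ)/ma-def2-SVP (with p functions on hydrogen) in a conductor-like polarizable continuum model of acetonitrile that comes to -6.6 kcal/mol.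

The step shows a reaction energy in electronic energy between the minima at the two ends of the path at ωB97M-V/def2-TZVP//B3LYP-D3(BJ)/ma-def2-SVP (with p functions on hydrogen) in a conductor-like polarizable continuum model of acetonitrile that comes to -6.9 kcal/mol.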